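Student: If both hydrogens leave this little molecule as dihydrogen in one go, where along the path do the bonds give way, and how high is the climb?

Tutor: Let us begin with what the drawing shows. The reactant is `CNOC`, with labels `C[NH:4][O:7][CH3:9]`. N4 carries a methyl group and the hydrogen H4, and it is bonded to the oxygen O7. On the other side of O7 sits the methyl carbon C9, and H9 is one of its hydrogens. The chain that matters is H4, N4, O7, C9, H9, and at the transition state these reacting atoms form a ring of five atoms. The products are `[CH2-:9]/[O+:7]=[N:4]\C` and `[H][H]`. In the drawn product N4 and O7 are joined by a double bond, O7 has a formal positive charge and C9 a formal negative charge. Reading the two sides against each other, N4-H4 breaks, C9-H9 breaks, and H4-H9 forms.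

Now to what one would expect from the structures alone. The forecaster reasoned that the charge-separated product would lie high in energy, so the transition state should be late. It thought that the two hydrogens would behave differently, and that taking H9 off C9 would be the costlier event. The forecaster concluded that N4-H4 would stretch first, that H4 would then make contact with H9, and that C9-H9 would give way last. H4-H9 was therefore expected to change before C9-H9. The forecaster argued that delivering two unlike hydrogens to one another through a cyclic arrangement should cost a great deal of energy, and that the product should push the barrier up further. It pictured a single smooth stage, and it expected no intermediate on the way.

Before we walk along the path, two conventions. On energies, what follows is electronic energy at B3LYP-D3(BJ)/def2-SVP in the gas phase wherever nothing else is named, with each barrier counted from the minimum at the reactant end of the path. On the bonds, by bond order is meant the Wiberg bond order in the IAO basis, by charge the IAO charge.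

Look at the three bonds to hydrogen near the reactant end of the stretch, and at the distance between H4 and H9 there. In the calculation, 5% into the stretch of the path in which the bonds change, the electronic energy at B3LYP-D3(BJ)/def2-SVP in the gas phase stands at 33.5 kcal/mol above the minimum at the reactant end of the path; H4-H9 is 1.46 Å long (bond order 0.07), C9-H9 is 1.35 Å long (0.86), N4-H4 is 1.12 Å long (0.85).

The next thing to ask is where the top of the path lies. The transition state comes at 50% of the stretch of the path in which the bonds change. At that place the three bonds can be set side by side: at the transition state, H4-H9, C9-H9 and N4-H4 are about equally far along. The position of the saddle point: the blind forecast that the transition state would be late holds: judged by how far the bond changes have come, the transition state is late.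

How high is the top? The path itself has a barrier in electronic energy above the minimum at the reactant end of the path at B3LYP-D3(BJ)/def2-SVP in the gas phase that comes to 75.1 kcal/mol. On the same geometries, a second treatment of the energy yields a barrier in electronic energy above the minimum at the reactant end of the path at ωB97M-V/def2-TZVP//B3LYP-D3(BJ)/def2-SVP in the gas phase that comes to 81.6 kcal/mol. As for the height, the blind forecast of 85.0 kcal/mol for the barrier in electronic energy above the minimum at the reactant end of the path at B3LYP-D3(BJ)/def2-SVP in the gas phase lies 9.9 kcal/mol over the calculated value.

Then the sequence, which you asked about. For the two bonds that involve H4, along the path N4-H4 and H4-H9 change together. The blind forecast that H4-H9 would change before C9-H9 along the path does not hold: along the path C9-H9 and H4-H9 change together.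

Is there any resting place between the two ends? The forecast that the path would run in one stage holds: the path runs in one stage.

Last, look at the product end of the stretch, at the dihydrogen molecule and at how distant its two atoms now are from N4 and C9. Here the optimised path shows that 99% into the stretch of the path in which the bonds change, the electronic energy at B3LYP-D3(BJ)/def2-SVP in the gas phase stands at 67.8 kcal/mol above the minimum at the reactant end of the path; H4-H9 is 0.79 Å long (bond order 0.93), C9-H9 is 2.37 Å long (0.05), N4-H4 is 2.09 Å long (0.06).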